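`CC(=O)OC[C:7]1=[C:9](Cl)[C:3](=[O:8])[C:2](=[O:10])[O:1]1>>CC(=O)OC[C:7]([C:9](Cl)=[C:3]=[O:8])=[O:1].[C-:2]#[O+:10]`

`CC(C)[C:7]1=[C:9](Cl)[C:3](=[O:8])[C:2](=[O:10])[O:1]1>>CC(C)[C:7]([C:9](Cl)=[C:3]=[O:8])=[O:1].[C-:2]#[O+:10]`

The two reactions shown share their class: either one, taken from left to right as drawn, is a loss of carbon monoxide from a furan-2,3-dione to an alpha-oxoketene.

The single change between the two structures is the group on C7, an acetoxymethyl group in the acetoxymethyl member and an isopropyl group in the isopropyl member. The left-hand side of each reaction is one molecule, a five-membered ring of O1, C2, C3, C9 and C7, with O10 on C2, O8 on C3 and chlorine on C9. The right-hand side is two molecules: carbon monoxide, built from C2 and O10, and an open-chain alpha-oxoketene, in which C7 bears O1 and C9 links C7 to the C3-O8 unit. In both reactions O1-C2 breaks and C2-C3 breaks, and the ring is gone. O1-C7 rises to a double bond, C3-C9 rises to a double bond, and C9-C7 drops to a single bond. C2-O10, a double bond on the left-hand side, is the triple bond of carbon monoxide on the right-hand side. On both sides the group is bonded to C7, which is an atom of O1-C7 and C9-C7 and of neither bond that breaks.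

In the solvent model no structure is relaxed again: reactants and products stand as optimised in the gas phase; for both members the reaction energy is taken between the separate, relaxed molecules of the two sides, right-hand side less left-hand side; lower means more negative or less positive, and a lower member is named only where the two differ by more than 1.0 kcal/mol; what is compared throughout is the electronic reaction energy at B3LYP-D3(BJ)/def2-SVP. In the gas phase the reaction energy of the acetoxymethyl member is 22.1 kcal/mol and that of the isopropyl member 25.3 kcal/mol: a difference of 3.2 kcal/mol, and the acetoxymethyl member lies lower. Taken in a conductor-like polarizable continuum model of toluene, the reaction energy is 22.8 kcal/mol in the acetoxymethyl member's case and 26.6 kcal/mol in the isopropyl member's; the two differ by 3.8 kcal/mol, with the acetoxymethyl member the lower. Run the isopropyl member's reaction forwards and the acetoxymethyl member's backwards, on paper: the energy of that exchange is the isopropyl member's reaction energy less the acetoxymethyl member's. The step from the gas phase to the conductor-like model of toluene changes the reaction energy of the acetoxymethyl member by +0.7 kcal/mol and that of the isopropyl member by +1.3 kcal/mol; the difference was +3.2 kcal/mol and becomes +3.8 kcal/mol: a change of 0.6 kcal/mol. From 235 reactions of this class 341 pairs were formed and counted: a reaction energy shifts by 0.9 kcal/mol in the median, a difference by 0.2 kcal/mol (sizes only); eight in ten differences change by 0.5 kcal/mol at most; a lower member is named in the gas phase in 196 pairs; in the conductor-like model of toluene that member stays lower in 190, gives way in none, and the call is too close in 6; this pair is part of that count. If a further pair from the class is to be judged, take the difference in the conductor-like model of toluene to be its value in the gas phase: within 0.5 kcal/mol of that value eight times out of ten; in 190 of the 196 ranked pairs the lower member stays the same; one reaction energy alone shifts by 0.9 kcal/mol in the median, at least double the 0.2 kcal/mol of a difference; agreement between the two settings is counted; the accuracy of the continuum model is a separate matter. Carried over unchanged, this pair's difference would be off by 0.6 kcal/mol, outside the 0.5 kcal/mol allowed; and the acetoxymethyl member keeps the lower reaction energy from the gas phase to the conductor-like model of toluene.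

How often such an estimate holds was counted on some computed cases of the class; for further cases it may hold less often.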